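`CN([N:1]=[O:5])[O:9][C:2](N)=O`

Two bonds have to change as drawn: C2-N1 forms and C2-O9 breaks. In the reactant `CN([N:1]=[O:5])[O:9][C:2](N)=O` the carbamoyl carbon C2 hangs on the oxygen O9, and O9 is bonded to the methyl-bearing nitrogen, which also carries the nitroso group made of N1 and O5. In the product `CN([N+:1](=[O:5])[C:2](N)=O)[O-:9]` the same carbon is bonded to N1, which now bears a formal positive charge, while O9 stays on the methyl-bearing nitrogen with a formal negative charge. The carbamoyl group therefore moves from O9 to N1, two atoms that are both attached to one nitrogen. At the saddle point the reacting atoms form a ring of four atoms. The saddle point and the minima on both sides of it were optimised at B3LYP-D3(BJ)/def2-SVP, and every other level enters as a single point on these geometries.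

How high is the climb for this shift of the carbamoyl group, and how does the number depend on the level that is asked? A convention comes in front of the energies: unless something else is named, an energy here is an electronic energy at B3LYP-D3(BJ)/def2-SVP in the gas phase, and a barrier is counted from the minimum at the reactant end of the path. For the shift from O9 to N1 the optimisation's own level yields a barrier of 35.7 kcal/mol in electronic energy above the minimum at the reactant end of the path at B3LYP-D3(BJ)/def2-SVP in the gas phase. Next in the row of levels stands a barrier of 36.0 kcal/mol in electronic energy above the minimum at the reactant end of the path at B3LYP/def2-SVP//B3LYP-D3(BJ)/def2-SVP in the gas phase. The third level in the row returns a barrier of 43.6 kcal/mol in electronic energy above the minimum at the reactant end of the path at M06-2X/def2-TZVP//B3LYP-D3(BJ)/def2-SVP in the gas phase. The fourth level closes the row with a barrier of 41.4 kcal/mol in electronic energy above the minimum at the reactant end of the path at ωB97M-V/def2-TZVP//B3LYP-D3(BJ)/def2-SVP in the gas phase.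

What does the product, with its two formal charges, cost against the reactant? The calculation finds a reaction energy of 14.4 kcal/mol in electronic energy between the minima at the two ends of the path at B3LYP-D3(BJ)/def2-SVP in the gas phase. The single points, in the same order, start with a reaction energy of 14.9 kcal/mol in electronic energy between the minima at the two ends of the path at B3LYP/def2-SVP//B3LYP-D3(BJ)/def2-SVP in the gas phase. Then come a reaction energy of 23.5 kcal/mol in electronic energy between the minima at the two ends of the path at M06-2X/def2-TZVP//B3LYP-D3(BJ)/def2-SVP in the gas phase and a reaction energy of 23.1 kcal/mol in electronic energy between the minima at the two ends of the path at ωB97M-V/def2-TZVP//B3LYP-D3(BJ)/def2-SVP in the gas phase.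

There remain the shifts of the barrier against the level of the geometries. In electronic energy in the gas phase, the change from B3LYP-D3(BJ)/def2-SVP to B3LYP/def2-SVP//B3LYP-D3(BJ)/def2-SVP moves the barrier, counted from the minimum at the reactant end of the path, by 0.3 kcal/mol, which counts as about the same. In electronic energy in the gas phase, the change from B3LYP-D3(BJ)/def2-SVP to M06-2X/def2-TZVP//B3LYP-D3(BJ)/def2-SVP raises the barrier, counted from the minimum at the reactant end of the path, by 7.9 kcal/mol. In electronic energy in the gas phase, the change from B3LYP-D3(BJ)/def2-SVP to ωB97M-V/def2-TZVP//B3LYP-D3(BJ)/def2-SVP raises the barrier, counted from the minimum at the reactant end of the path, by 5.8 kcal/mol.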